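The aryl ring in `[c:3]1c(N(C[CH:4]=[CH2:6])C(c2c(=O)n(c(=O)n(C(C)C)c2)-c2ccc(F)cc2)=O)c(cc(c1F)Oc1cc(-c2cn(nc2)C)ncc1)F>>c1(F)c2[c:3](c(c(c1)Oc1cc(ncc1)-c1cnn(C)c1)F)[CH2:6][CH:4]CN2C(c1c(n(c(=O)n(C(C)C)c1)-c1ccc(cc1)F)=O)=O` carries its open valence on C3. One neighbour of C3 bears a fluorine atom; the other bears the nitrogen, and that nitrogen holds a carbonyl group as well as the allyl group. A second fluorine atom stands on the other ring carbon next to the nitrogen-bearing carbon, and an aryloxy group stands on the ring too, on neither neighbour of C3. Within the allyl group, C4 is bonded to the methylene carbon on nitrogen, and C6 is the terminal methylene end of the double bond. C4 carries one hydrogen in both drawings, and C6 carries two. The drawn product has a new ring closed through C3 and C6, with the open valence on C4. Between the two drawings, C6-C3 forms, and C6-C4 becomes single. This is a six-membered ring closure by an aryl radical onto an allyl group.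

How far apart are C6 and C3 at the saddle point, and how long is C6-C4 there? For the double bond of the allyl group, the calculation yields C6-C4 at 1.32 Å at the path's start. The transition state shows C6-C3 of length 2.45 Å at the saddle point, beside C6-C4 measuring 1.34 Å at the saddle point. The product side has C6-C3 of length 1.51 Å in the path's last minimum and C6-C4 measuring 1.49 Å at the path's product end.

What does the closure cost in energy, and where does it come out? Both energies and geometries stem from OrbMol v2, which is a neural network potential. For what comes next, the scale is gas-phase electronic energy, from the minimum at the start of the path. The closure has a barrier that comes to 1.0 kcal/mol. The step as a whole comes with a reaction energy of -43.5 kcal/mol between the path's two minima. The path started from one initial conformer. The potential approximates ωB97M-V with def2-TZVPD.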